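How far along its path does the saddle point of this step lie, and where does that place stand among the steps of its class?

At the reactant end of the path, before any bond has started to change, there is a single molecule, the tetrazole. The step as drawn is `C[n:1]1[n:6][n:3][c:9](-c2cccc(C#N)c2)[n:8]1>>C[N-:1][N+:8]#[C:9]c1cccc(C#N)c1.[N:6]#[N:3]`. The step drawn here, read from left to right, is a loss of dinitrogen from a 2,5-disubstituted tetrazole to a nitrile imine.

The tetrazole `C[n:1]1[n:6][n:3][c:9](-c2cccc(C#N)c2)[n:8]1` is a five-membered ring of four nitrogens and one carbon. Going round the ring, the atoms are N1, N6, N3, C9 and N8, and N8 is joined back to N1. Two of these atoms carry substituents. N1 bears a methyl group. C9 bears a benzene ring, and that benzene ring has a cyano group meta to its point of attachment. N6, N3 and N8 bear no substituent, and each of them is bonded to its two ring neighbours alone.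

Two bonds break in this step: C9-N3 and N1-N6. Both are bonds of the ring, and they share no atom. N3 and N6 are neighbours in the ring, and they leave as one unit, the dinitrogen molecule `[N:6]#[N:3]`. In that molecule N6-N3 has risen to a triple bond.

The other product is the open chain `C[N-:1][N+:8]#[C:9]c1cccc(C#N)c1`. Read from one end, it runs from the methyl group to N1, from N1 to N8, from N8 to C9, and from C9 to the benzene ring. In this drawn structure C9-N8 has risen to a triple bond. N1 carries a formal negative charge and N8 a formal positive charge.

Each substituent stays on the atom that bears it in the tetrazole: the methyl group on N1, the benzene ring on C9. The cyano group appears unchanged on both sides of the arrow. Every pair of atoms bonded in the two products is already bonded in the tetrazole, and one molecule on the left becomes two on the right.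

Energies are electronic, at B3LYP-D3(BJ)/def2-SVP in the gas phase, counted from the minimum at the reactant end of the path; how far a bond has come means the share made of its change in Wiberg bond order between the path's two ends. The barrier comes to 44.8 kcal/mol, the reaction energy to +26.2 kcal/mol. The saddle point has C9-N3 at 1.83 Å (bond order 0.49) and N1-N6 at 2.18 Å (bond order 0.31). 70%: so far, on the mean, the two breaking bonds have come at the saddle point; over 256 steps of the class, computed alike, the median is 68%, and the middle eight tenths run from 67% to 70%: this step lies at the upper edge of that span, within a point of its end. Of these steps the half with a reaction energy of +19.1 kcal/mol or under has its saddle points at a median of 68%, the other half at 68%: within a point of each other: in this class the two halves do not part; this step is of the more uphill half. Its class beside two others computed alike, in the order of their median reaction energies; each gives that median and the median of how far the bonds have come at the saddle points: 231 steps of the kind a diimide reduction of an alkene: -71.4 kcal/mol, 21%; 44 steps of the kind an uncatalysed four-centre hydrosilylation of an imine: -28.9 kcal/mol, 46%; this step's own class, 256 steps: +19.1 kcal/mol, 68%. Within 2 points of the median of this step's class: there lie eight of ten or more of its steps, and so much a next step of the class has to allow for.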